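On seeing the structures, the forecaster pictured an addition of the formyl carbon-hydrogen bond to the carbon-nitrogen double bond of the three-membered ring within one molecule. The reactant is `O=[CH:1]NC[C@@H]1[N:4]=[CH:6]1` and the product is `O=[C:1]1NC[C@@H]2[N:4]1[CH2:6]2`. As drawn, C1 is the formyl carbon and carries H1, while N4 and C6 are joined by a double bond in the small ring. Between reactant and product C1-H1 breaks, C6-H1 forms and C1-N4 forms, and the double bond C6-N4 drops to a single bond. The new bond from C1 to N4 closes a five-membered ring fused to the three-membered one. The four reacting atoms C1, H1, C6 and N4 make up a ring of four atoms at the transition state.

The forecaster reasoned that the ring double bond would accept a hydride-like hydrogen at C6 readily. It reasoned that the oxygen and the nitrogen on C1 would make H1 somewhat hydridic and would support positive character at C1 as the hydrogen leaves. The forecaster thought that the short tether would keep the reacting centres close, so that reaching the four-centre arrangement should cost little. Against this, the forecaster argued that a hydrogen transfer within a ring of four atoms would be awkward. From this balance a barrier of intermediate height was expected. The forecaster expected the breaking C1-H1 bond to be moderately stretched and the forming C6-H1 bond to be still long. The forecaster judged that the step should release energy, and its guess for the position of the transition state was central.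

The geometry comes next. In the reactant the calculation gives a C1-H1 distance of 1.11 Å in the reactant as the data set optimised it. The saddle point shows lengths of 1.37 Å for C1-H1 and 1.40 Å for C6-H1 and 2.16 Å for C1-N4 at the transition state. In the product the calculation gives a C6-H1 distance of 1.09 Å in the product as the data set optimised it and a C1-N4 distance of 1.46 Å.

How far has each bond changed at the saddle point? For what follows, charges are IAO charges and bond orders are Wiberg bond orders in the IAO basis, at B3LYP-D3(BJ)/def2-SVP on the data set's geometries. The calculation gives a C1-H1 bond order of 0.43 at the transition state, a C6-H1 bond order of 0.38 and a C1-N4 bond order of 0.27. The former double bond shows a C6-N4 bond order of 1.24. On the shares of change: C1-H1 has made 52% of its change in bond order, and C6-H1 has made 40% of its change in bond order. For the ring-closing bond, C1-N4 has made 28% of its change in bond order. On the two bonds at C1: at the transition state, C1-N4 is less advanced than C1-H1. Over all three, on average the three forming and breaking bonds stand at 40% of their change in bond order at the transition state.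

The charges describe the polarity of the four-membered arrangement. In the reactant the calculation gives C1 with a charge of 0.30 e in the reactant as the data set optimised it and N4 with a charge of -0.26 e. At the saddle point it gives C1 with a charge of 0.44 e at the transition state and N4 with a charge of -0.43 e. The transferred hydrogen appears as H1 with a charge of 0.08 e in the reactant as the data set optimised it, and then as H1 with a charge of 0.04 e at the transition state.

The remaining question is how high the saddle point stands. For the energies, barriers are counted from the reactant as the data set optimised it; unless something else is named they are given in enthalpy, in the gas phase, at B97-D3/def2-mSVP. Bond orders, charges and any energy named at B3LYP-D3(BJ)/def2-SVP are ours, on the geometries of the data set of Grambow, Pattanaik and Green; the energies at B97-D3/def2-mSVP are that set's own; it checked that the motion of the imaginary mode fits the bonds that change, and it reports no path followed down from the saddle point. The data set lists this step in the opposite direction: the side told here as the reactant is the one that it lists as the product, and the barrier told here is counted from the data set's own energies of the saddle point and of that side. The calculation gives a barrier in enthalpy at B97-D3/def2-mSVP in the gas phase (above the reactant as the data set optimised it) that comes to 60.8 kcal/mol. For the balance of the two sides it gives a reaction energy in enthalpy at B97-D3/def2-mSVP in the gas phase (between the two sides as the data set optimised them) that comes to -25.7 kcal/mol. The way back has a reverse barrier in enthalpy at B97-D3/def2-mSVP in the gas phase (above the product as the data set optimised it) that comes to 86.5 kcal/mol.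

The verdicts are taken item by item. On the breaking bond: the blind forecast of 1.30 Å for C1-H1 at the transition state is 0.07 Å shorter than the calculated value and counts as a hit. On the forming bond to hydrogen: the forecast of 1.55 Å for C6-H1 is 0.15 Å longer than the calculated value and counts as a hit. On the position of the saddle point: the blind forecast that the transition state would be central does not hold: this is an early transition state. On the barrier: the blind forecast of 37.0 kcal/mol for the barrier in enthalpy at B97-D3/def2-mSVP in the gas phase (above the reactant as the data set optimised it) lies 23.8 kcal/mol under the calculated value.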